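A: `O(c1c[c:9]([c:7]([c:10]([O:4]C)c1)-[c:3]1[cH:5]s/c(=N/C(=O)c2ccccc2)[n:6]1[CH3:1])[O:2]C)C` Walk it with me from the benzoyl end.

B: The phenyl ring on the carbonyl leads to the exocyclic nitrogen, which is double-bonded to a carbon of the five-membered ring holding sulfur. Around that ring sit C5, C3 and N6, and C3 carries the bond C7-C3 to the phenyl ring with the methoxy groups.

A: That bond is the moving part. The step is the passage of two joined aromatic rings through one plane.

B: Around C7-C3, N6 bears a methyl group, C5 bears a hydrogen, C10 bears a methoxy group and C9 bears a methoxy group.

A: Both energies and geometries were produced by OrbMol v2 (a neural network potential). Tell me first what the forecaster made of the drawing.

B: The forecaster pictured the rings standing almost square at the start, because conjugation across C7-C3 seemed worth little against the push between the ortho oxygens and the methyl group on N6. It judged that the methyl pressing on O2, with O4 leaning toward the mildly acidic H5, tilted them a little away from square. In the flat form it took the edge with O4 facing H5 to be easy, perhaps weakly attractive, and placed the real cost where O2 met the methyl on N6. It reasoned that the five-membered ring splayed its outer bonds and opened that gap, while the methoxy groups could turn their methyls away. It allowed further relief from bending and stretching around C3, and a little help from regained conjugation. With a serious contact on one edge and a mild one on the other, the forecaster settled on a moderate barrier.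

A: What did the calculation find?

B: Gas-phase electronic energy is meant, measured from the first minimum, save where noted. The path crosses a saddle point 23.0 kcal/mol above the start in electronic energy and carries a free energy barrier of 24.6 kcal/mol at 298 K (Grimme's treatment of low modes). The path was followed from one initial conformer. For the barrier in electronic energy the guess came to 16.0 kcal/mol, 7.0 kcal/mol too low. The potential aims to copy ωB97M-V with def2-TZVPD.

A: And the turn itself?

B: The twist about C7-C3 moves from about 65° through 17° at the top of the barrier to about 65°. For the twist at the start the guess was 78°, about 13° too wide.

A: What happens at the top?

B: Going through the plane brings C10 past C5 and C9 past N6. Where C10 passes C5, the nearest approach is O4···H5 at 2.01 Å. On the edge where C9 faces N6, the closest contact at the top of the barrier is O2···H1 at 2.23 Å. C7-C3 reads 1.51 Å at the top of the barrier, against 1.47 Å in the starting form and 1.47 Å in the final form. In the starting form the angle C7-C3-C5 is 127°, at the top of the barrier 122°, in the final form 127°.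

A: And the two ends?

B: The end lies at 0.2 kcal/mol in electronic energy against the start, which counts as level. In free energy at 298 K the end lies at 0.3 kcal/mol against the start.

A: And the opposite turn?

B: A turn in the opposite sense is equivalent in the drawing, as one ring is symmetric about the axis, and was not computed.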